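What has to be made and what has to be broken in `COc1cccc([C:3]#[N+:4][N-:7][C:8](OC)=[O:1])c1>>COc1cccc(-[c:3]2[o:1][c:8](OC)[n:7][n:4]2)c1`? C3-O1 forms: that is the one new link, and it joins the carbon at one end of the open chain to the carbonyl oxygen at the other. Nothing has to be broken outright, and the chain atoms stay joined to their neighbours. Some of the bonds that stay still have to be redrawn. C8-O1 drops to a single bond. N7-C8 rises to a double bond. C3-N4 is drawn triple in the reactant and double in the product. The formal charges on N4 and N7 are gone on the product side. The product is a neutral five-membered ring with two nitrogens side by side and one oxygen. Read around it, that ring runs C3, O1, C8, N7, N4, with the methoxy group on C8 and the aryl group on C3.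

What differs from member to member? Only the group on C3. The 3-methoxyphenyl member drawn above has its methoxy group meta to the ring carbon bonded to C3. In `CO[C:8](=[O:1])[N-:7][N+:4]#[C:3]c1ccc(C(=O)OC)cc1`, the 4-(methoxycarbonyl)phenyl member, an ester group stands para to that carbon. In `CO[C:8](=[O:1])[N-:7][N+:4]#[C:3]c1ccccc1OC`, the 2-methoxyphenyl member, a methoxy group stands ortho, on the ring carbon next to the one bonded to C3. In `CO[C:8](=[O:1])[N-:7][N+:4]#[C:3]c1ccc(OC)cc1`, the 4-methoxyphenyl member, a methoxy group stands para. Sorted by kind of group, three members carry a methoxy group and one carries an ester group. Sorted by place, the 4-methoxyphenyl and 4-(methoxycarbonyl)phenyl members share the para position, and the meta and ortho positions are held by one member each. The chain C3, N4, N7, C8, O1 is the same throughout, and every change lies on the aryl ring attached to it.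

Does the kind of group matter to the height of the climb, or its place, or neither? Drawings cannot settle that. What has to be known is a barrier for each member, all on one footing. The footing comes from a plain statement of terms: energies are given in electronic energy at ωB97M-V/def2-TZVP//B3LYP-D3(BJ)/def2-SVP in the gas phase, unless something else is named, and a barrier is counted from the reactant at its lowest located minimum.

Start with the meta methoxy group beside the para ester group. The barrier in electronic energy above the reactant at its lowest located minimum at ωB97M-V/def2-TZVP//B3LYP-D3(BJ)/def2-SVP in the gas phase for the 3-methoxyphenyl member, 9.4 kcal/mol, and that for the 4-(methoxycarbonyl)phenyl member, 9.6 kcal/mol, are about the same. Now take the ortho methoxy group beside the para methoxy group, a pair that differs in the place of one group alone. The barrier in electronic energy above the reactant at its lowest located minimum at ωB97M-V/def2-TZVP//B3LYP-D3(BJ)/def2-SVP in the gas phase for the 2-methoxyphenyl member, 10.3 kcal/mol, is higher than that for the 4-methoxyphenyl member, 9.2 kcal/mol. How wide is the whole set? The four barriers span a range of 1.1 kcal/mol between the lowest and the highest value of the barrier in electronic energy above the reactant at its lowest located minimum at ωB97M-V/def2-TZVP//B3LYP-D3(BJ)/def2-SVP in the gas phase in the series. A second figure for that width comes to a range of 1.5 kcal/mol between the lowest and the highest value of the barrier in electronic energy above the reactant at its lowest located minimum at B3LYP-D3(BJ)/def2-SVP in the gas phase in the series.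

A barrier by itself says nothing about what else differs between these members. Which other quantity changes from one member to the next along with it? One quantity at a time, then. The reaction energy comes next, a question about the two ends of the step with the path between them left out. In rising order of the reaction energy in electronic energy between the separate, relaxed molecules of the two sides at ωB97M-V/def2-TZVP//B3LYP-D3(BJ)/def2-SVP in the gas phase: the 4-(methoxycarbonyl)phenyl member, -31.2 kcal/mol, and the 3-methoxyphenyl member, -30.6 kcal/mol, and the 4-methoxyphenyl member, -30.2 kcal/mol, about the same; the 2-methoxyphenyl member, -26.7 kcal/mol.

The next quantity needs a convention of its own: bond orders are Wiberg bond orders in the IAO basis, at B3LYP-D3(BJ)/def2-SVP. With that settled, how far has C3-O1 come at the saddle point in each member? Take the same pairs again, the meta methoxy and para ester members to begin with. C3-O1 stands at 20% of its change in bond order at the transition state of the 3-methoxyphenyl member, and C3-O1 stands at 20% of its change in bond order at the transition state of the 4-(methoxycarbonyl)phenyl member. Then come the ortho and para methoxy members. C3-O1 stands at 21% of its change in bond order at the transition state of the 2-methoxyphenyl member, and C3-O1 stands at 19% of its change in bond order at the transition state of the 4-methoxyphenyl member. One thing remains to be asked: where along the path does the saddle point lie in this series? The transition state is early in all four members.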